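The frontier orbitals of the two molecules come first, and partner A is `COC(=O)[CH:8]=[N+:1]=[N-:2]`, which bears N1, N2 and C8, and partner B is `CC[CH:3]=[S:6]`, which bears C3 and S6. The calculation places the HOMO of partner A at -6.8 eV at B3LYP-D3(BJ)/def2-SVP and the LUMO of partner A at -2.0 eV at B3LYP-D3(BJ)/def2-SVP. Beside these stand the HOMO of partner B at -6.0 eV at B3LYP-D3(BJ)/def2-SVP and the LUMO of partner B at -2.1 eV at B3LYP-D3(BJ)/def2-SVP. The gap from the HOMO of partner B to the LUMO of partner A at B3LYP-D3(BJ)/def2-SVP, 3.9 eV, is smaller than the gap from the HOMO of partner A to the LUMO of partner B at B3LYP-D3(BJ)/def2-SVP, 4.7 eV. Which partner gives up electrons when the two molecules meet? The reaction as drawn frames that question: `COC(=O)[CH:8]=[N+:1]=[N-:2].CC[CH:3]=[S:6]>>CC[C@H:3]1[N:2]=[N:1][C@H:8](C(=O)OC)[S:6]1`. As drawn, from left to right, this step is a 1,3-dipolar cycloaddition of a diazo compound to a thiocarbonyl group.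

On the left, C8 carries a hydrogen and the ester group and is double-bonded to N1, which bears the positive formal charge, while the terminal atom N2 bears the negative one. In the other molecule, C3 carries a hydrogen and an ethyl group and is double-bonded to S6. Two bonds form, C8-S6 and N2-C3, and they close a five-membered ring of C3, N2, N1, C8 and S6. C8-N1 drops to a single bond, and so does S6-C3. The product keeps a double bond between N1 and N2 and carries no formal charges. The ring bears the ester group on C8 and the ethyl group on C3. Three questions stay open. Does the ring close in one stage or through an intermediate? Which of the two new bonds has come further at the saddle point? Where between reactants and product does that point lie?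

The optimised saddle point has a single imaginary frequency of 365i cm-1 and C8-S6 at 2.45 Å and N2-C3 at 2.15 Å at the transition state. In the product the same two bonds stand at C8-S6 measuring 1.84 Å at the product end of the path and N2-C3 measuring 1.47 Å. The bond orders are of Wiberg's kind, in the IAO basis and the charges are IAO charges, at B3LYP-D3(BJ)/def2-SVP. For the two new bonds, the bond order of C8-S6 at the transition state, 0.34, and that of N2-C3, 0.36, are about the same. Elsewhere in the ring the saddle point shows a C8-N1 bond order of 1.29 at the transition state, an S6-C3 bond order of 1.53 and an N1-N2 bond order of 2.27. How far along is each new bond? C8-S6 has made 35% of its change in bond order, and N2-C3 has made 36% of its change in bond order. At the transition state, N2-C3 and C8-S6 are about equally far along, with a synchronicity of 0.99 at the transition state. Along the path N2-C3 and C8-S6 change together, and the path runs in one stage. This is an early transition state. As for the electrons, partner A has given up 0.12 e of charge at the transition state, and partner B has taken up 0.12 e of charge at the transition state.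

How high is the climb to this saddle point? Unless something else is named, an energy here is an electronic energy at B3LYP-D3(BJ)/def2-TZVP on geometries from B3LYP-D3(BJ)/def2-SVP in the gas phase, and a barrier is counted from the separated molecules. For these two molecules the climb comes out as a barrier of 7.7 kcal/mol in electronic energy above the separated molecules at B3LYP-D3(BJ)/def2-TZVP//B3LYP-D3(BJ)/def2-SVP in the gas phase. Where does the step end? The reaction closes with a -22.0 kcal/mol reaction energy in electronic energy between the separate, relaxed molecules of the two sides at B3LYP-D3(BJ)/def2-TZVP//B3LYP-D3(BJ)/def2-SVP in the gas phase. B3LYP-D3(BJ)/def2-TZVP puts this step's reaction energy too high: on the same geometries ωB97M-V/def2-TZVP gives -31.0 kcal/mol.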